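Look at `O=c1o[cH:5][cH:3][cH:7][cH:4]1.O=[N+]([O-])[CH:9]=[CH2:8]>>O=C1O[C@H:5]2[CH:3]=[CH:7][C@@H:4]1[C@H:9]([N+](=O)[O-])[CH2:8]2` and ask which bonds have to be made and which have to be broken. Two bonds have to be made: C4-C9 and C5-C8. C4 is the ring carbon next to the carbonyl carbon of `O=c1[cH:4][cH:7][cH:3][cH:5]o1`, and C5 is the ring carbon bound to the ring oxygen. On the other partner, `[CH2:8]=[CH:9][N+](=O)[O-]`, C9 carries the nitro group and C8 is the methylene end. And what has to be broken? As drawn, no bond breaks outright. The bonds already present change instead: C9-C8 drops to a single bond, C4-C7 and C3-C5 drop to single bonds, and C7-C3 rises to a double bond. The step drawn here, read from left to right, is a Diels-Alder reaction of a 2-pyrone with an alkene.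

Where do the structures of this step come from? The saddle point and the minima on both sides were optimised at B3LYP-D3(BJ)/def2-SVP, and that is the geometry's own level. Every other level you will meet here is a single point on those geometries: the atoms stay where they are, and only the energy is worked out anew.

What does that leave open for you? How high is the barrier at each level? When you leave the geometry's own level, which way does the number go, and by how much? And what becomes of the reaction energy?

You need one convention before any number: energies are given in electronic energy at B3LYP-D3(BJ)/def2-SVP in the gas phase and a barrier is counted from the separated molecules, unless something else is named.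

Begin with the shifts, and change the basis set alone: in electronic energy in the gas phase, the change from B3LYP-D3(BJ)/def2-SVP to B3LYP-D3(BJ)/6-31G(d)//B3LYP-D3(BJ)/def2-SVP moves the barrier, counted from the separated molecules, by 0.3 kcal/mol: the two values count as about the same. Now replace both parts of the level: in electronic energy in the gas phase, the change from B3LYP-D3(BJ)/def2-SVP to M06-2X/6-311+G(d,p)//B3LYP-D3(BJ)/def2-SVP raises the barrier, counted from the separated molecules, by 1.6 kcal/mol. Keep that basis set and replace the other part: in electronic energy in the gas phase, the change from B3LYP-D3(BJ)/def2-SVP to ωB97X-D/6-311+G(d,p)//B3LYP-D3(BJ)/def2-SVP raises the barrier, counted from the separated molecules, by 5.2 kcal/mol. Finally, keep that other part and take up the basis set of the geometry again: in electronic energy in the gas phase, the change from B3LYP-D3(BJ)/def2-SVP to ωB97X-D/def2-SVP//B3LYP-D3(BJ)/def2-SVP raises the barrier, counted from the separated molecules, by 3.2 kcal/mol.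

So what are the heights themselves? Read them in the same order, with the geometry's own level at the head of the row. With the saddle point and the minima on both sides kept as optimised at B3LYP-D3(BJ)/def2-SVP, the barrier in electronic energy above the separated molecules in the gas phase comes to 11.4 kcal/mol at B3LYP-D3(BJ)/def2-SVP, 11.1 kcal/mol at B3LYP-D3(BJ)/6-31G(d), 13.0 kcal/mol at M06-2X/6-311+G(d,p), 16.6 kcal/mol at ωB97X-D/6-311+G(d,p) and 14.6 kcal/mol at ωB97X-D/def2-SVP.

Now turn to the two ends of the path, and take the levels in that order once more. The calculation starts you with a reaction energy of -27.8 kcal/mol at B3LYP-D3(BJ)/def2-SVP in the gas phase, in electronic energy, between the separate, relaxed molecules of the two sides. Beside it stands a reaction energy of -27.6 kcal/mol at B3LYP-D3(BJ)/6-31G(d)//B3LYP-D3(BJ)/def2-SVP in the gas phase, in electronic energy, between the separate, relaxed molecules of the two sides. Next comes a reaction energy of -31.8 kcal/mol at M06-2X/6-311+G(d,p)//B3LYP-D3(BJ)/def2-SVP in the gas phase, in electronic energy, between the separate, relaxed molecules of the two sides. Then you meet a reaction energy of -31.3 kcal/mol at ωB97X-D/6-311+G(d,p)//B3LYP-D3(BJ)/def2-SVP in the gas phase, in electronic energy, between the separate, relaxed molecules of the two sides. The row closes with a reaction energy of -35.4 kcal/mol at ωB97X-D/def2-SVP//B3LYP-D3(BJ)/def2-SVP in the gas phase, in electronic energy, between the separate, relaxed molecules of the two sides.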